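The forecaster had what a chemist has on the back of an envelope: the two starting structures, the product, a list of the bonds that change, and the method and medium of the calculation to come. It had no number from that calculation. The step as drawn is `Fc1ccccc1[C:4]#[N+:2][O-:6].COC[C:3]#[CH:9]>>COC[c:3]1[c:4](-c2ccccc2F)[n:2][o:6][cH:9]1`. The step drawn here, read from left to right, is a 1,3-dipolar cycloaddition of a nitrile oxide to an alkyne. Partner A is `[O-:6][N+:2]#[C:4]c1ccccc1F`, which bears N2, C4 and O6, and partner B is `[CH:9]#[C:3]COC`, which bears C3 and C9.

The drawing is easy to read. C4 carries a benzene ring with a fluorine on the ring carbon next to the point of attachment. C4 is triple-bonded to N2, and N2 bears O6. On the other molecule, C3 carries the methoxymethyl group, and C9 is the terminal alkyne carbon with its hydrogen. In the product C4 is bonded to C3 and O6 is bonded to C9, so a ring of five atoms closes, made up of C3, C4, N2, O6 and C9. Two bonds form, C4-C3 and O6-C9.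

With nothing but this to go on, the substituents were the place to begin. The forecaster thought the aryl group on C4 would conjugate with the nitrile oxide unit and slightly lower its reactivity. It thought the fluorine would add a small perturbation. The methoxymethyl group on C3 was thought to have little electronic effect on the alkyne. The forecaster concluded that these groups should not shift the barrier much. The forecaster mistook C4 for the nucleophilic end of the dipole, which in a nitrile oxide is the oxygen, and reasoned that C4-C3 would lead. It expected C4-C3 to be the shorter of the two forming bonds at the transition state. The forecaster judged that both distances should remain well stretched against their final values. It concluded that the transition state should be early.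

Now the calculation. What follows is electronic energy at B3LYP-D3(BJ)/def2-TZVP on geometries from B3LYP-D3(BJ)/def2-SVP in the gas phase, with each barrier counted from the complex of the two partners, wherever nothing else is named. Taking the two ends of the step, the calculation arrives at a reaction energy of -68.4 kcal/mol in electronic energy between the minima at the two ends of the path at B3LYP-D3(BJ)/def2-TZVP//B3LYP-D3(BJ)/def2-SVP in the gas phase. Next comes the climb that has to be paid on the way there. One figure for it is an 8.3 kcal/mol barrier in electronic energy above the separated molecules at B3LYP-D3(BJ)/def2-SVP in the gas phase. The climb for the step proper comes out as an 18.7 kcal/mol barrier in electronic energy above the complex of the two partners at B3LYP-D3(BJ)/def2-TZVP//B3LYP-D3(BJ)/def2-SVP in the gas phase. The blind forecast of 13.5 kcal/mol for the barrier in electronic energy above the complex of the two partners at B3LYP-D3(BJ)/def2-TZVP//B3LYP-D3(BJ)/def2-SVP in the gas phase lies 5.2 kcal/mol under the calculated value.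

A synthetic chemist will want to know who pays for that climb. Each partner has to give up its resting shape to reach the transition state. The electronic distortion energy of partner B at B3LYP-D3(BJ)/def2-SVP in the gas phase, 7.9 kcal/mol, is smaller than that of partner A, 18.1 kcal/mol. Against those two costs stands an electronic interaction energy of -17.8 kcal/mol between the two distorted partners at the transition state at B3LYP-D3(BJ)/def2-SVP in the gas phase. The frontier orbitals are the next thing to look at. Partner A offers the LUMO of partner A at -1.7 eV at B3LYP-D3(BJ)/def2-SVP, and partner B offers the HOMO of partner B at -7.4 eV at B3LYP-D3(BJ)/def2-SVP. Across the two possible pairings, the gap from the HOMO of partner B to the LUMO of partner A at B3LYP-D3(BJ)/def2-SVP, 5.6 eV, is smaller than the gap from the HOMO of partner A to the LUMO of partner B at B3LYP-D3(BJ)/def2-SVP, 7.2 eV.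

Now the geometry of the two new bonds, beginning with where they end up. The finished ring has C4-C3 measuring 1.44 Å at the product end of the path and O6-C9 measuring 1.34 Å. The optimised transition state has C4-C3 measuring 2.29 Å at the transition state. The forecast of 2.20 Å for C4-C3 is 0.09 Å shorter than the calculated value and counts as a hit. The bond at the oxygen end shows O6-C9 measuring 2.23 Å. The forecast of 2.42 Å for O6-C9 is 0.19 Å longer than the calculated value. The guess that C4-C3 would be the shorter of the two forming bonds does not hold.

Lengths are one measure, and electrons are the other. Charges are IAO charges and bond orders are Wiberg bond orders in the IAO basis, at B3LYP-D3(BJ)/def2-SVP. O6 starts with a charge of -0.37 e on O6 at the reactant end of the path and arrives at a charge of -0.29 e on O6 at the transition state. Its partner atom C9 starts with a charge of -0.21 e on C9 at the reactant end of the path and arrives at a charge of -0.17 e on C9 at the transition state. For the two new bonds, the bond order of C4-C3 at the transition state, 0.25, and that of O6-C9, 0.23, are about the same. Among the bonds already present, the structure has an N2-O6 bond order of 1.42 at the transition state, a C4-N2 bond order of 2.09 and a C3-C9 bond order of 2.59. Expressed as progress, C4-C3 stands at 21% of its change in bond order, and O6-C9 stands at 19% of its change in bond order. The two forming bonds have made 20% of their change in bond order on average, with a synchronicity of 0.96 at the transition state. C4-C3 and O6-C9 are about equally far along at the transition state. On the position of the transition state along the path, the blind forecast that the transition state would be early holds: the transition state is early. With the geometries unchanged, a better level, ωB97M-V/def2-TZVP, gives this step a reaction energy of -78.1 kcal/mol. ωB97M-V/def2-TZVP also gives this step a barrier of 20.0 kcal/mol above the complex of the two partners, though it may overshoot there.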